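For the step `F[C:7]F.O=C[C:1](F)=[CH2:5]>>O=C[C@@:1]1(F)[C:7](F)(F)[CH2:5]1`, how high is the barrier, and what does the transition state look like?

The forecaster could see the structures, the bonds that change, the level and the medium; it could see no number of the calculation. The step drawn here, read from left to right, is an addition of a singlet carbene to an alkene (cyclopropanation). Partner A is `F[C:7]F`, which bears C7, and partner B is `[CH2:5]=[C:1](F)C=O`, which bears C1 and C5. C1 carries the fluorine and the aldehyde group, and C5 carries two hydrogens. In the drawn product C7, C5 and C1 make up a three-membered ring, so C7-C5 and C7-C1 are the new bonds, and C5-C1 drops to a single bond.

The forecaster reasoned that the two fluorines on C7 would leave the carbene stabilized and somewhat reluctant, and that the step would therefore have a real barrier. It reasoned that the aldehyde group and the fluorine on C1 would drain electron density from the double bond. The forecaster thought that this drain would give the carbene no help in its electrophilic attack. It argued that the lone pair on C7 could still push into a low-lying empty orbital of partner B, with the largest lobe of that orbital on C5. The forecaster judged that the two hydrogens on C5 would also favour attack at that end, given the two groups on C1. It expected C7-C5 to be the shorter of the forming bonds at the transition state and C7-C1 the longer. The forecaster concluded that a strongly exothermic ring closure would place the transition state early along the path.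

Now the calculation. Barriers are counted from the separated molecules; unless something else is named they are given in electronic energy, in the gas phase, at ωB97M-V/def2-TZVP//B3LYP-D3(BJ)/def2-SVP. The step as a whole comes to a -43.5 kcal/mol reaction energy in electronic energy between the separate, relaxed molecules of the two sides at ωB97M-V/def2-TZVP//B3LYP-D3(BJ)/def2-SVP in the gas phase. For the climb to the saddle point, keeping the structures of the saddle point and of the minima on both sides as B3LYP-D3(BJ)/def2-SVP gave them, the barrier in electronic energy above the separated molecules in the gas phase is 3.9 kcal/mol at M06-2X/6-31G(d), 6.4 kcal/mol at ωB97X-D/6-311+G(d,p) and 8.2 kcal/mol at ωB97M-V/def2-TZVP. The blind forecast of 12.0 kcal/mol for the barrier in electronic energy above the separated molecules at ωB97M-V/def2-TZVP//B3LYP-D3(BJ)/def2-SVP in the gas phase was 3.8 kcal/mol too high.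

On the frontier orbitals of the two partners, the gap from the HOMO of partner A to the LUMO of partner B at B3LYP-D3(BJ)/def2-SVP, 5.9 eV, is larger than the gap from the HOMO of partner B to the LUMO of partner A at B3LYP-D3(BJ)/def2-SVP, 5.3 eV.

The geometry of the saddle point comes next, and the optimised structure has C7-C5 at 2.07 Å at the transition state. The forecast of 2.20 Å for C7-C5 was 0.13 Å too long, which counts as a hit. The other new bond stands at C7-C1 at 2.67 Å. The forecast of 2.60 Å for C7-C1 was 0.07 Å too short, which counts as a hit. The product end of the path has C7-C5 at 1.48 Å at the product end of the path and C7-C1 at 1.51 Å.

How far have the bonds come at the saddle point? The charges are IAO charges and the bond orders are of Wiberg's kind, in the IAO basis, at B3LYP-D3(BJ)/def2-SVP. The path has a single stage, and along the path C7-C5 changes before C7-C1. The transition state shows a bond order of 0.38 for C7-C5 at the transition state and a bond order of 0.22 for C7-C1, beside a bond order of 1.50 for C5-C1. Between the partners, partner A has taken up 0.04 e of charge at the transition state, and partner B has given up 0.04 e of charge at the transition state. C7-C5 has covered 38% of the way to its product bond order at the transition state, and C7-C1 has covered 25% of the way to its product bond order. The two forming bonds have made 31% of their change in bond order on average. The blind forecast that the transition state would be early holds: this is an early transition state.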